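`C/[CH:5]=[C:2](\[OH:7])[CH:4]=O`

The bonds to make and break, C4-C5 and C2-C4, stand in `C/[CH:5]=[C:2](\[OH:7])[CH:4]=O>>[H]/[O+:7]=[C-:2]/[CH:5](C)[CH:4]=O`. A carbon-carbon bond forms, a carbon-carbon bond breaks, a carbon-oxygen single bond becomes a double bond and a carbon-carbon double bond becomes a single bond: this pattern the step shares with the other members of its class, steps that start from one molecule, all from a public data set, all recomputed at one level. Membership goes by the changing bonds and by which of them share an atom, not by what else the molecule bears; the largest member has 10 non-hydrogen atoms.

What is the reactant? It is an open chain of four carbons. A methyl group and one hydrogen sit on C5, and C5 is double-bonded to C2. C2 bears the hydroxyl oxygen O7 and no hydrogen, and its third partner is C4. C4 is the carbon of an aldehyde group, with one hydrogen and a double bond to its own oxygen.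

Which atoms change partners? The aldehyde carbon C4 is bonded to C2 in the reactant and to C5 in the product. C2-C4 breaks and C4-C5 forms, which places the aldehyde group on the neighbouring carbon. C2-C5 drops to a single bond, and C2-O7 rises to a double bond.

What does the product bear at the reacting atoms? C5 now has four partners: C2, C4, the methyl carbon and its hydrogen. C2 is bonded to C5 and O7 alone and carries a formal negative charge. O7 carries a formal positive charge and keeps its hydrogen.

How do the reacting atoms stand at the saddle point? There C2, C4 and C5 form a three-membered ring, and O7 lies outside it.

One level throughout, B3LYP-D3(BJ)/def2-SVP, geometries and harmonic frequencies included; 298.15 K, an ideal gas at 1 atm; in this class one molecule passes through the saddle point; each barrier is taken from the minimum at the reactant end of the path. From electronic to Gibbs free energy a barrier adds three changes: zero-point energy, thermal enthalpy, and entropy times minus the temperature. In free energy the barrier of this step reads 65.0 kcal/mol, in electronic energy 66.1 kcal/mol: they differ by the correction, -1.1 kcal/mol. 65 steps counted for the class: a median correction of -1.3 kcal/mol, four in five between -2.2 kcal/mol and -0.6 kcal/mol; this step's correction lies inside that range. With 1.3 kcal/mol taken off, the electronic barrier met the barrier in free energy within 0.9 kcal/mol in at least four of five counted steps; the same serves for a further step of the class. The rule's answer for this step is 64.8 kcal/mol, the calculated barrier 65.0 kcal/mol; they part by 0.2 kcal/mol: inside the margin.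

How often such an estimate holds was counted on some computed cases of the class; for further cases it may hold less often.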